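Here is the reaction as drawn, and I want you to start with the groups on its reacting atoms: `C=C[C:1]#[N+:7][O-:9].COC(=O)[C:2]#[C:5]C(F)(F)F>>C=C[c:1]1[n:7][o:9][c:5](C(F)(F)F)[c:2]1C(=O)OC`. As drawn, from left to right, this step is a 1,3-dipolar cycloaddition of a nitrile oxide to an alkyne.

What do you find on the left? The nitrile oxide is a short chain: a vinyl group stands on C1, C1 carries a triple bond to N7, and N7 is joined to O9. You draw a formal positive charge on N7 and a formal negative charge on O9. And the alkyne? Its two carbons, C2 and C5, share the triple bond, and neither bears a hydrogen: a methyl ester group stands on C2, a trifluoromethyl group on C5.

Now the right-hand side. What do you have there? One molecule, with a five-membered ring made of C1, N7, O9, C5 and C2, and no formal charges anywhere. Which bonds are new? Two bonds form: C1-C2 closes one side of the ring, and O9-C5 closes the other. Notice how the ends pair up, as drawn: the carbon with the vinyl group meets the carbon with the ester, and the oxygen meets the carbon with the trifluoromethyl group. That puts the vinyl and ester groups on neighbouring ring carbons, while the trifluoromethyl group stands on the ring carbon next to O9. And which bonds are gone? No pair of atoms joined on the left comes apart on the right. The triple bonds between C1 and N7 and between C2 and C5 are gone as triple bonds, and each of these atom pairs now stands as a bond inside the ring.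

Each reaction energy is taken between the separate, relaxed molecules of the two sides; the comparison is of electronic energies in the gas phase; one set of geometries, optimised at B3LYP-D3(BJ)/def2-SVP, serves both levels. This step's reaction energy reads -85.5 kcal/mol at B3LYP-D3(BJ)/def2-SVP and -77.8 kcal/mol at B3LYP-D3(BJ)/def2-TZVP: the reaction energy shifts by +7.7 kcal/mol. In this class, with 231 steps counted, the median shift is +6.5 kcal/mol, with eight of ten between +5.4 kcal/mol and +7.7 kcal/mol; among those counted, this step lies at the upper end of that span. Given a further step of the class, add 6.5 kcal/mol to the value at B3LYP-D3(BJ)/def2-SVP, and the result estimates its reaction energy at B3LYP-D3(BJ)/def2-TZVP, give or take 1.2 kcal/mol, as far as that span reaches from the median; it is the shift's spread that the margin measures: how near either level comes to the true value is another matter. Applied to this step, the rule turns -85.5 kcal/mol into -79.0 kcal/mol (plus 6.5 kcal/mol); at B3LYP-D3(BJ)/def2-TZVP the calculation gives -77.8 kcal/mol, 1.2 kcal/mol away, inside the margin. For steps of this kind the more reliable ωB97M-V/def2-TZVP puts the reaction energy about 10 kcal/mol lower than B3LYP-D3(BJ)/def2-TZVP does, which would make it about -88 kcal/mol for this step.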